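Student: How high is the barrier for `O=[S@:9]1[O:8][CH2:3][CH:2]=[CH:7][C@H:6]1C1CC1>>O=[S:9]=[O:8].C1CC1/[CH:6]=[CH:7]/[CH:2]=[CH2:3]`, and what does its transition state look like?

Tutor: The first thought of a forecaster who saw only these structures was that electrons should move round the ring in one cyclic shift, and that no ionic or radical stage should come into it. Before we go on, let us read the drawing together, atom by atom. The ring has six atoms, S9, O8, C3, C2, C7 and C6, with a double bond between C2 and C7 and a cyclopropyl group on C6. Two bonds break, C6-S9 and C3-O8. C6-C7 and C2-C3 each rise to a double bond, C7-C2 drops to a single bond, and O8-S9 rises to a double bond. As drawn, from left to right, this step is a retro-hetero-Diels-Alder loss of sulfur dioxide from a sultine to a diene.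

With the drawing read, we can follow the forecaster bond by bond. The forecaster thought C6-S9 long and weak. It reasoned that this bond should stretch the more of the two. The forecaster reasoned that the cyclopropyl group on C6 should ease that cleavage. The forecaster judged C3-O8 shorter and stronger. It expected the allylic position to activate that bond, so that it should still stretch clearly. From this it guessed a length for each bond at the transition state.

The forecaster reasoned that rings of this kind should lose sulfur dioxide under mild heating, and it guessed the barrier from that. The forecaster argued that the conjugation gained in the diene and the strong bonds of sulfur dioxide should offset the two broken bonds. It concluded that the transition state should sit at the centre of the path.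

Now we can set the calculation beside all of this, one item at a time, beginning with the energy. What follows is electronic energy with zero-point energy at ωB97M-V/def2-TZVP on geometries from B3LYP-D3(BJ)/def2-SVP in the gas phase wherever nothing else is named, with each barrier counted from the minimum at the reactant end of the path. The climb to the saddle point comes out as a 23.7 kcal/mol barrier in electronic energy with zero-point energy above the minimum at the reactant end of the path at ωB97M-V/def2-TZVP//B3LYP-D3(BJ)/def2-SVP in the gas phase. The blind forecast of 25.0 kcal/mol for the barrier in electronic energy with zero-point energy above the minimum at the reactant end of the path at ωB97M-V/def2-TZVP//B3LYP-D3(BJ)/def2-SVP in the gas phase lies 1.3 kcal/mol over the calculated value and counts as a hit.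

Student: And the two breaking bonds?

Tutor: Take the carbon-sulfur bond on its own. In the ring we have C6-S9 at 1.87 Å at the reactant end of the path, and the saddle point has C6-S9 at 2.32 Å at the transition state. The forecast of 2.45 Å for C6-S9 is 0.13 Å longer than the calculated value and counts as a hit. The carbon-oxygen bond is the other one to follow. It starts as C3-O8 at 1.43 Å at the reactant end of the path and stands at the saddle point as C3-O8 at 1.90 Å at the transition state. The forecast of 2.02 Å for C3-O8 is 0.12 Å longer than the calculated value and counts as a hit.

Student: What do the bonds look like at that point?

Tutor: For that we need a measure of bonding in place of distance. The bond orders are of Wiberg's kind, in the IAO basis and the charges are IAO charges, at B3LYP-D3(BJ)/def2-SVP. The bond order of C3-O8 at the transition state, 0.46, is larger than that of C6-S9, 0.37. Around the ring, the saddle point has C6-C7 with a bond order of 1.34 at the transition state, C2-C3 with a bond order of 1.38 and C7-C2 with a bond order of 1.47. At the sulfur end we find O8-S9 with a bond order of 1.08. For the charge on that oxygen, the ring has O8 with a charge of -0.56 e at the reactant end of the path, and the saddle point has O8 with a charge of -0.67 e at the transition state.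

The saddle point carries a single imaginary frequency of 417i cm-1. In that motion, C6-S9 makes up 16% of the stretching of the two breaking bonds in the imaginary mode, and C3-O8 makes up 84% of the stretching of the two breaking bonds in the imaginary mode. Now look at the bond orders once more, this time as progress. C6-S9 stands at 57% of its change in bond order at the transition state, and C3-O8 stands at 53% of its change in bond order. At the transition state, C6-S9 and C3-O8 are about equally far along. The path has a single stage. That leaves the place of the transition state on the path: the blind forecast that the transition state would be central holds: the transition state is central.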